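`C=C/[CH:9]=[N+:2](\C)[CH2-:5].CC[C:7]#[CH:1]>>C=C[C@@H:9]1[N:2](C)[CH2:5][CH:1]=[C:7]1CC`

`C/[N+:2]([CH2-:5])=[CH:9]\[C:6](C)=O.CC[C:7]#[CH:1]>>CC[C:7]1=[CH:1][CH2:5][N:2](C)[C@H:9]1[C:6](C)=O`

The two reactions shown share their class: either one, taken from left to right as drawn, is a 1,3-dipolar cycloaddition of an azomethine ylide to an alkyne.

The vinyl member and the acetyl member differ in one group: the substituent on C9 of the ylide is a vinyl group in the vinyl member and an acetyl group in the acetyl member. The left-hand side of each reaction consists of two molecules. One is the ylide, in which N2 bears a methyl group and a formal positive charge, C5 is a methylene end with a formal negative charge, and C9 is double-bonded to N2. The other is an alkyne with a hydrogen on C1 and an ethyl group on C7. The right-hand side of each reaction is one neutral molecule with a five-membered ring of the atoms C9, N2, C5, C1 and C7. Two bonds are new there: C9-C7 forms, and C5-C1 forms. C9-N2 drops to a single bond, and C7-C1, a triple bond on the left-hand side, is a double bond on the right-hand side. On both sides the changed group sits directly on C9, an atom whose bonds change. On the right-hand side C9 is the ring carbon bonded to N2 and C7. In the acetyl member the group is attached through its carbonyl carbon, C6.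

Two reaction energies within 1.0 kcal/mol of each other are too close to call; otherwise the more negative one is named as the lower; one definition serves both members: right-hand side less left-hand side, taken between the separate, relaxed molecules of the two sides; the four numbers rest on the structures optimised in the gas phase; the reaction energies compared are electronic ones, from the single level B3LYP-D3(BJ)/def2-SVP. The vinyl member's reaction energy in the gas phase amounts to -77.7 kcal/mol, the acetyl member's to -71.9 kcal/mol; the two differ by 5.8 kcal/mol, with the vinyl member the lower. Taken in a conductor-like polarizable continuum model of toluene, the reaction energy is -74.9 kcal/mol in the vinyl member's case and -69.0 kcal/mol in the acetyl member's: the vinyl member is lower in reaction energy by 5.9 kcal/mol. The difference, the acetyl member's reaction energy less the vinyl member's, is what a formal exchange would cost or give: the acetyl member's reaction forwards together with the vinyl member's backwards. The step from the gas phase to the conductor-like model of toluene changes the reaction energy of the vinyl member by +2.8 kcal/mol and that of the acetyl member by +2.9 kcal/mol; the difference was +5.8 kcal/mol and becomes +5.9 kcal/mol: a change of 0.1 kcal/mol. For this class the count runs over 545 pairs, which draw on 374 reactions: one reaction energy shifts by 2.3 kcal/mol and a pair's difference by 0.4 kcal/mol (median sizes); in eight pairs out of ten the difference changes by 0.8 kcal/mol at most; of 468 pairs with a lower member in the gas phase, that member is still the lower in the conductor-like model of toluene in 462, the other one in none, and the call is too close in 6; this pair is part of that count. Given a further pair from this class, the difference in the conductor-like model of toluene can be put equal to the one in the gas phase, a rule that is off by 0.8 kcal/mol or less eight times out of ten; of the 468 ranked pairs the ranking survives in 462; one reaction energy alone shifts by 2.3 kcal/mol in the median, at least double the 0.4 kcal/mol of a difference; the counts compare one setting with the other and give no verdict on the continuum model. Held against that rule, this pair's difference changes by 0.1 kcal/mol, within the rule's 0.8 kcal/mol; the vinyl member stays the lower member, in the gas phase and in the conductor-like model of toluene.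

How often such an estimate holds was counted on some computed cases of the class; for further cases it may hold less often.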